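The ring of atoms in which the bonds change has six members at the saddle point of this step: `FC(F)(F)/[CH:4]=[CH:9]/[CH:7]=[CH2:3].O=C[C:5](F)=[CH2:8]>>O=C[C@:5]1(F)[C@H:4](C(F)(F)F)[CH:9]=[CH:7][CH2:3][CH2:8]1`. The step drawn here, read from left to right, is a Diels-Alder reaction.

Read the left side first. C3 is the methylene end of the four-carbon chain, and C4, at the far end, carries the trifluoromethyl group. In the partner, C5 carries a fluorine and the formyl group, and C8 is its methylene end. Two bonds form, C3-C8 and C4-C5, and they close a six-membered ring in the product. C3-C7, C9-C4 and C8-C5 each drop to a single bond. C7-C9 rises to a double bond. The saddle point is endo, with the formyl group as the reference, and s-cis.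

The saddle point and the minima on both sides were optimised at B3LYP-D3(BJ)/def2-SVP. Each of the other levels is a single point on those structures. How high is the barrier at each level? How far apart do the numbers lie for this one saddle point?

Unless the sentence names something else, read every energy as electronic energy at B3LYP-D3(BJ)/def2-SVP in the gas phase and every barrier as measured from the separated molecules. The starting figure is a barrier of 9.4 kcal/mol in electronic energy above the separated molecules at B3LYP-D3(BJ)/def2-SVP in the gas phase. A single point on those structures returns a barrier of 18.9 kcal/mol in electronic energy above the separated molecules at B3LYP/def2-SVP//B3LYP-D3(BJ)/def2-SVP in the gas phase. Another level gives a barrier of 14.5 kcal/mol in electronic energy above the separated molecules at B3LYP-D3(BJ)/def2-TZVP//B3LYP-D3(BJ)/def2-SVP in the gas phase. Changing both name and basis set brings a barrier of 14.6 kcal/mol in electronic energy above the separated molecules at M06-2X/6-311+G(d,p)//B3LYP-D3(BJ)/def2-SVP in the gas phase. The remaining level comes to a barrier of 17.9 kcal/mol in electronic energy above the separated molecules at ωB97M-V/def2-TZVP//B3LYP-D3(BJ)/def2-SVP in the gas phase.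

Now the reaction energies, taken in the same order. The step starts from a -44.8 kcal/mol reaction energy in electronic energy between the separate, relaxed molecules of the two sides at B3LYP-D3(BJ)/def2-SVP in the gas phase. The next entry is a -35.6 kcal/mol reaction energy in electronic energy between the separate, relaxed molecules of the two sides at B3LYP/def2-SVP//B3LYP-D3(BJ)/def2-SVP in the gas phase. Then comes a -35.3 kcal/mol reaction energy in electronic energy between the separate, relaxed molecules of the two sides at B3LYP-D3(BJ)/def2-TZVP//B3LYP-D3(BJ)/def2-SVP in the gas phase. After that stands a -46.7 kcal/mol reaction energy in electronic energy between the separate, relaxed molecules of the two sides at M06-2X/6-311+G(d,p)//B3LYP-D3(BJ)/def2-SVP in the gas phase. The series closes with a -45.8 kcal/mol reaction energy in electronic energy between the separate, relaxed molecules of the two sides at ωB97M-V/def2-TZVP//B3LYP-D3(BJ)/def2-SVP in the gas phase.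

What separates each barrier from the figure at the geometry's own level? Going from B3LYP-D3(BJ)/def2-SVP to B3LYP/def2-SVP//B3LYP-D3(BJ)/def2-SVP, in electronic energy in the gas phase, raises the barrier, counted from the separated molecules, by 9.5 kcal/mol. Next, going from B3LYP-D3(BJ)/def2-SVP to B3LYP-D3(BJ)/def2-TZVP//B3LYP-D3(BJ)/def2-SVP, in electronic energy in the gas phase, raises the barrier, counted from the separated molecules, by 5.1 kcal/mol. For the third level, going from B3LYP-D3(BJ)/def2-SVP to M06-2X/6-311+G(d,p)//B3LYP-D3(BJ)/def2-SVP, in electronic energy in the gas phase, raises the barrier, counted from the separated molecules, by 5.2 kcal/mol. Finally, going from B3LYP-D3(BJ)/def2-SVP to ωB97M-V/def2-TZVP//B3LYP-D3(BJ)/def2-SVP, in electronic energy in the gas phase, raises the barrier, counted from the separated molecules, by 8.5 kcal/mol.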